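What happens to the bonds in `[H]/N=[C:9](/C)[O:6]C(C)(C)C.C[CH3:5]>>[H]/N=[C:9](/C)[CH2:5]C.CC(C)(C)[OH:6]`, and how high is its barrier in each of two kinds of calculation?

The labels answer the part on the bonds: C5-C9 forms, O6-H5 forms, H5-C5 breaks and O6-C9 breaks. Sorted by what happens to the bonds, this step stands with steps that start from two molecules, from a public data set, recomputed alike, in which likewise a carbon-carbon bond forms, a hydrogen-oxygen bond forms, a carbon-hydrogen bond breaks and a carbon-oxygen bond breaks. Of a structure only the changing bonds, and which of them have an atom in common, decide on membership; 10 non-hydrogen atoms is the largest member's size.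

Now take the two molecules in turn. One partner is tert-butyl acetimidate. Its imine carbon, C9, carries a double bond to a nitrogen that bears one hydrogen, a methyl group, and the oxygen O6. O6 has two single bonds and no hydrogen: one goes to C9, the other to the quaternary carbon of a tert-butyl group, which in turn carries three methyl groups. The other partner is ethane. C5 is one of its two carbons, with three hydrogens, H5 among them, and a methyl group as its neighbour. Both molecules are neutral, and neither contains a ring.

Look at how the four changing bonds share their atoms. H5-C5 and C5-C9 meet at C5, C5-C9 and O6-C9 meet at C9, O6-C9 and O6-H5 meet at O6, and O6-H5 and H5-C5 meet at H5. At the saddle point, these reacting atoms form a ring of four atoms. New in the products is a carbon-carbon bond and a hydroxyl group: C9 now bears an ethyl group through C5, and O6 now bears the former H5, giving tert-butanol.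

Both barriers are electronic energies in the gas phase, counted from the separated molecules, on geometries from B3LYP-D3(BJ)/def2-SVP. Between B3LYP/def2-SVP and B3LYP-D3(BJ)/def2-SVP this step's barrier moves by -6.7 kcal/mol: from 85.1 kcal/mol to 78.4 kcal/mol. Its class, 72 steps computed alike, has a median of -5.5 kcal/mol for that change, with eight of ten from -7.0 kcal/mol to -4.1 kcal/mol: this step lies inside that span. To estimate the barrier at B3LYP-D3(BJ)/def2-SVP of a next step computed alike, take its barrier at B3LYP/def2-SVP, add the median of the class and keep 1.5 kcal/mol as allowance; eight of ten or more of the counted steps lay inside. This step's own two misses: 6.7 kcal/mol with nothing added, 1.2 kcal/mol with the median added (79.6 kcal/mol against 78.4 kcal/mol); the second is within the allowance. This step is one of the 72 steps counted.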